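Let us put on the board what the forecaster could see: the drawn reactant `C[C:9](C)=[N:3]/[C:5](C)=[C:7](\C)N`, the drawn product `C[C:9]1(C)[N:3]=[C:5](C)[C:7]1(C)N`, the list of bonds that change, and the method. What it could not see is any number from the calculation.

We read the drawings ourselves. In the reactant, C9 carries two methyl groups and is doubly bonded to N3. N3 is singly bonded to C5, which carries one methyl group. C5 is doubly bonded to C7, which carries a methyl group and an amino group. In the product C7-C9 forms, so a ring of four atoms closes: C9, N3, C5 and C7. Inside that ring C9-N3 drops to a single bond, C5-N3 rises to a double bond, and C5-C7 drops to a single bond. Four atoms, four bonds that change, one molecule on each side.

Now the reasoning from the structures alone. The forecaster reasoned that closing a small ring should cost energy, and that the conjugation between the amino-bearing end and the imine would be given up in the product. It reasoned that the product should therefore stand above the reactant. The forecaster argued that both ends of the new bond would become quaternary carbons, and that their groups would have to turn past one another, which should push the barrier up. The forecaster mistakenly thought that the amino group would make C7 a donor end (an enamine's nitrogen makes the far carbon, here C5, the nucleophilic one) and took C9 to be the acceptor end, which on that premise should pull the barrier down again. From the two effects netted against each other the forecaster concluded on one value for the barrier. For the new bond it expected a partly made contact at the saddle point. The forecaster inferred that, because the step should cost energy, the transition state would look like the ring and not like the open chain.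

Then we turn to the calculation, and we need a convention for the bonds: bond orders are Wiberg bond orders in the IAO basis and charges are IAO charges, at B3LYP-D3(BJ)/def2-SVP on the data set's geometries. At the saddle point the calculation gives C7-C9 at 2.20 Å at the transition state and a C7-C9 bond order of 0.42. On how that sits between the two sides: C7-C9 has made 44% of its change in bond order. Around the ring the calculation gives a C9-N3 bond order of 1.29, a C5-N3 bond order of 1.55 and a C5-C7 bond order of 1.21. On the two carbons that meet, it gives a charge of 0.07 e on C7 and a charge of 0.12 e on C9.

Now the energies, and here too a convention: what follows is electronic energy at B3LYP-D3/TZVP in the gas phase wherever nothing else is named, with each barrier counted from the reactant as the data set optimised it on its own. The RGD1 data set gives the energies, at B3LYP-D3/TZVP; ours, on the set's geometries, are the bond orders and charges, at B3LYP-D3(BJ)/def2-SVP; the set assigned the saddle point to this reaction with a trained classifier, and it reports no path followed from it at a DFT level. For the closure the calculation gives a barrier of 36.2 kcal/mol in electronic energy at B3LYP-D3/TZVP in the gas phase (above the reactant as the data set optimised it on its own). Between the two sides it gives a reaction energy in electronic energy at B3LYP-D3/TZVP in the gas phase (between the molecules of the two sides, each as the data set optimised it on its own) that comes to 10.5 kcal/mol. For the way back, ring to chain, it gives a 25.7 kcal/mol reverse barrier in electronic energy at B3LYP-D3/TZVP in the gas phase (above the product as the data set optimised it on its own).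

That leaves the verdicts, item by item. On the barrier: the blind forecast of 37.0 kcal/mol for the barrier in electronic energy at B3LYP-D3/TZVP in the gas phase (above the reactant as the data set optimised it on its own) lies 0.8 kcal/mol over the calculated value and counts as a hit. On the length of the new bond: the blind forecast of 2.10 Å for C7-C9 at the transition state is 0.10 Å shorter than the calculated value and counts as a hit. On the character of the saddle point: the blind forecast that the transition state would be late does not hold: this is a central transition state.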